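`F[B-:5](F)([CH2:2][CH:8]=[CH2:1])[N+:6](C1OCCO1)=[CH2:3]>>F[B:5](F)[N:6](C1OCCO1)[CH2:3][CH2:1][CH:8]=[CH2:2]`

`CC(C)(C)[N+:6]([B-:5](F)(F)[CH2:2][CH:8]=[CH2:1])=[CH2:3]>>CC(C)(C)[N:6]([B:5](F)F)[CH2:3][CH2:1][CH:8]=[CH2:2]`

The two reactions shown share their class: either one, taken from left to right as drawn, is a transfer of the allyl group from boron to the imine carbon within the adduct of an allylborane with an imine, over a ring of six, giving an aminoborane.

Both reactions share one frame. On the left-hand side, boron B5 carries two fluorines, an allyl chain bound through C2, and nitrogen N6; the chain runs from C2 through C8 to the terminal methylene carbon C1, with a double bond between C8 and C1. N6 has a double bond to the methylene carbon C3. Formal charges stand on this side: minus on B5, plus on N6. On the right-hand side both atoms are neutral, and the chain is attached to C3 through C1, with C2 as its new terminal methylene carbon. The new bond is C1-C3, and C2-B5 breaks. C1-C8 drops to a single bond, as does N6-C3, and C8-C2 rises to a double bond. The one group that is changed stands on N6: the 1,3-dioxolan-2-yl member has a 1,3-dioxolan-2-yl ring there, joined through the ring carbon between its two oxygens, and the tert-butyl member has a tert-butyl group, joined through its quaternary carbon. On both sides this group sits directly on N6, an atom whose bond to C3 changes.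

The reaction energies compared are electronic ones, for the gas phase; lower means more negative or less positive, and a lower member is named only where the two differ by more than 1.0 kcal/mol; the same structures, those optimised at B3LYP-D3(BJ)/def2-SVP, are used at both levels; for both members the reaction energy is taken between the reactant and the product, each at its lowest located minimum, right-hand side less left-hand side.

For the reaction energy at B3LYP/def2-SVP the calculation returns -29.3 kcal/mol for the 1,3-dioxolan-2-yl member and -23.3 kcal/mol for the tert-butyl member; the 1,3-dioxolan-2-yl member's reaction energy is the lower of the two, by 6.0 kcal/mol.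

At B3LYP-D3(BJ)/def2-SVP the 1,3-dioxolan-2-yl member shows a reaction energy of -29.6 kcal/mol, the tert-butyl member one of -21.7 kcal/mol: a difference of 7.9 kcal/mol, and the 1,3-dioxolan-2-yl member lies lower.

On paper, the tert-butyl member's reaction forwards and the 1,3-dioxolan-2-yl member's backwards add up to an exchange, whose energy is the tert-butyl member's reaction energy less the 1,3-dioxolan-2-yl member's.

From B3LYP/def2-SVP to B3LYP-D3(BJ)/def2-SVP, -0.3 kcal/mol is the shift of the 1,3-dioxolan-2-yl member's reaction energy and +1.6 kcal/mol that of the tert-butyl member's; with its sign, the difference is +6.0 kcal/mol before and +7.9 kcal/mol after the change, 1.9 kcal/mol apart.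

For this class the count runs over 182 pairs, which draw on 134 reactions: this change of level shifts a reaction energy by 0.6 kcal/mol and the difference within a pair by 0.6 kcal/mol, median sizes; in eight pairs out of ten the difference changes by at most 1.5 kcal/mol; a lower member is named at B3LYP/def2-SVP in 123 pairs; at B3LYP-D3(BJ)/def2-SVP that member stays lower in 85, gives way in 3, and the call is too close in 35; the pairs counted for the class include this pair.

For a pair of the class that was not counted, carry the difference at B3LYP/def2-SVP over unchanged; eight times out of ten the difference at B3LYP-D3(BJ)/def2-SVP lies within 1.5 kcal/mol of that; the lower member stays the lower in 85 of 123 pairs that can be ranked; for a single reaction energy the median shift, 0.6 kcal/mol, is not above the 0.6 kcal/mol by which a difference changes; the accuracy of either level is not what these counts test.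

This pair: a change of 1.9 kcal/mol in the difference, outside the 1.5 kcal/mol that covers eight pairs in ten; the 1,3-dioxolan-2-yl member stays the lower member, at B3LYP/def2-SVP and at B3LYP-D3(BJ)/def2-SVP.

How often such an estimate holds was counted on some computed cases of the class; for further cases it may hold less often.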